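`CC(=O)[N-:4][N+:1](C)=[CH2:2].c1csc([C:8]#[CH:5])c1`

Groups at the reacting atoms, straight off the drawing: an acetyl group on N4, a methyl group on N1 and, on C8, a thiophene ring joined through the carbon next to its sulfur, in `CC(=O)[N-:4][N+:1](C)=[CH2:2].c1csc([C:8]#[CH:5])c1>>CC(=O)[N:4]1[N:1](C)[CH2:2][C:8](c2cccs2)=[CH:5]1`. The step drawn here, read from left to right, is a 1,3-dipolar cycloaddition of an azomethine imine to an alkyne. On the left, the azomethine imine `[CH2:2]=[N+:1](C)[N-:4]C(C)=O` has the formal negative charge on N4 and the formal positive charge on N1, and N1 is double-bonded to C2, a methylene end with two hydrogens. Its partner `[CH:5]#[C:8]c1cccs1` is a terminal alkyne: C8 and C5 share the triple bond, and C5 carries one hydrogen. On the right stands one neutral molecule, `CC(=O)[N:4]1[CH:5]=[C:8](c2cccs2)[CH2:2][N:1]1C`, with no formal charges. It is a five-membered ring with two nitrogens side by side and one carbon-carbon double bond. New on the product side are C2-C8 and N4-C5. C2-N1 drops to a single bond, and C8-C5, triple on the left, is double on the right. None of the drawn bonds is gone outright. C8 ends up bonded to C2, C5 and the thiophene ring, and N4 to C5, N1 and the acetyl group. Electronic energies in the gas phase are used throughout; a reaction energy is the difference between the separate, relaxed molecules of the two sides; one set of geometries, optimised at B3LYP-D3(BJ)/def2-SVP, serves both levels. The reaction energy of this step is -62.1 kcal/mol at M06-2X/def2-TZVP, -64.6 kcal/mol at ωB97M-V/def2-TZVP; that is a shift of -2.5 kcal/mol. Within the class, over 137 counted steps, shifts run from -4.0 kcal/mol to -2.5 kcal/mol in eight cases of ten, with a median of -3.2 kcal/mol; this step is among those counted and lies at the upper end of that span. Given a further step of the class, the estimate of the reaction energy at ωB97M-V/def2-TZVP is the value at M06-2X/def2-TZVP less 3.2 kcal/mol, with a margin of 0.8 kcal/mol, that span's farthest reach from its median; the margin tells how well the one level can stand in for the other in this class, not how accurate either is. Worked on this step, -62.1 kcal/mol less 3.2 kcal/mol makes -65.3 kcal/mol; the calculation at ωB97M-V/def2-TZVP has -64.6 kcal/mol; the difference, 0.7 kcal/mol, is inside the margin.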